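What has to happen to the bonds in `CC(=O)N(C)[CH2:5][CH2:4][N+:8](C)(C)[O-:6]>>CC(=O)N(C)[CH:5]=[CH2:4].C[N:8](C)[OH:6]`?

The bonds to be made and broken are these: H5-O6 forms, while H5-C5 and C4-N8 break. As drawn, from left to right, this step is a Cope elimination. Let us take the molecules one at a time. The reactant is an open chain with an amine oxide at one end and an amide at the other. N8 carries a positive formal charge and O6, bonded to N8 alone, a negative one; N8 also holds two methyl groups and C4. C4 is a methylene carbon joined to C5, and C5, also a methylene carbon, is bonded to the amide nitrogen, which carries a methyl group and an acetyl group. H5 is one of the two hydrogens on C5. It passes from C5 to O6, and N8 leaves C4. C5-C4 rises to a double bond in `[CH2:4]=[CH:5]N(C)C(C)=O`, where C4 ends as a terminal methylene. The other product, `C[N:8](C)[OH:6]`, is a neutral hydroxylamine: O6 bears the former H5, and the formal charges are gone.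

No structure was relaxed in a solvent model: each such model acts on the gas-phase geometries as they are; all barriers rest on electronic energies from B3LYP-D3(BJ)/def2-SVP; each barrier stands above the reactant at its lowest located minimum. In the gas phase this step's barrier is 22.4 kcal/mol; in a conductor-like polarizable continuum model of toluene it is 24.1 kcal/mol: the change of medium shifts the barrier by +1.7 kcal/mol. In the class as counted, 73 steps, the median of the shifts is +2.4 kcal/mol, and +1.4 kcal/mol to +3.0 kcal/mol is the span of eight in ten; this step belongs to those counted and lies within that span. When a further step of the class is taken up, the barrier in the conductor-like model of toluene is estimated as the one in the gas phase plus 2.4 kcal/mol, in most cases within 1.0 kcal/mol (so far does the span reach from its median); what the margin covers is the shift's spread among the counted steps, not a model's error. Taking this step as the case, 22.4 kcal/mol plus 2.4 kcal/mol is 24.8 kcal/mol; the calculation in the conductor-like model of toluene gives 24.1 kcal/mol, so that 0.7 kcal/mol lies between the two, inside the margin; the barrier in the gas phase, left as it is, lies 1.7 kcal/mol from the value computed in the conductor-like model of toluene.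

How often such an estimate holds was counted on some computed cases of the class; for further cases it may hold less often.

B3LYP-D3(BJ)/def2-SVP puts this step's gas-phase barrier too low: on the same geometries ωB97M-V/def2-TZVP gives 30.0 kcal/mol.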